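`CC[N+:9](=[CH2:7])[O-:2].CC(=O)OC[C:1]#[C:4]C`

How does the barrier of this nitrone addition change when the group on the alkyne carbon C1 is swapped?

That is a good question to take slowly, and the place to begin is the drawings. The nitrone is `[CH2:7]=[N+:9]([O-:2])CC`, the same molecule in all four cases. Its nitrogen, N9, carries a formal positive charge and an ethyl group. N9 is double-bonded to the methylene carbon C7 and single-bonded to the oxygen O2, which carries the formal negative charge. The alkyne has its triple bond between C1 and C4. C4 carries a methyl group in every member, and C1 carries the group that varies. The acetoxymethyl member gives us a first example: `CC#CCOC(C)=O`.

Written out with its labels, the change for that member is `CC[N+:9](=[CH2:7])[O-:2].CC(=O)OC[C:1]#[C:4]C>>CC[N:9]1[CH2:7][C:1](COC(C)=O)=[C:4](C)[O:2]1`. Read the labels across the arrow. C7 is joined to C1, O2 is joined to C4, and the two new bonds close a ring of five atoms: N9, C7, C1, C4 and O2. C7-N9 drops to a single bond, and C1-C4 stands as a double bond in the product. All four members share this change, with the same five atoms in a ring at the transition state.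

Now look at what differs. Every varied group stands directly on C1, the atom that receives C7. In the acetoxymethyl member, a methylene carbon stands on C1, and that carbon bears the single-bonded oxygen of an ester. The 1,3-dioxolan-2-yl member, `C[C:4]#[C:1]C1OCCO1`, has on C1 a ring carbon bonded to two oxygens, inside a ring of five atoms. The cyclobutyl member, `C[C:4]#[C:1]C1CCC1`, has on C1 a carbon of a ring of four atoms, with carbon and hydrogen alone in the group. The propyl member, `C[C:4]#[C:1]CCC`, has an open chain of three carbons, which begins with a methylene carbon on C1.

You can sort these in two ways. By oxygen, the acetoxymethyl and 1,3-dioxolan-2-yl groups stand on one side, and the cyclobutyl and propyl groups on the other. By the carbon attached to C1, the 1,3-dioxolan-2-yl and cyclobutyl groups join through a ring carbon with one hydrogen, and the acetoxymethyl and propyl groups join through a methylene carbon.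

Before any number comes in, ask what the structures alone lead one to expect. The forecaster reasoned that the nitrone would be a fairly electron-rich partner because it carries no acceptor group. The forecaster reasoned that the barrier would depend mainly on how well the alkyne could take up electron density at C1 and C4. It thought that the two oxygens next to C1 would pull hardest and would give the 1,3-dioxolan-2-yl member the lowest barrier. The forecaster expected that the acetoxymethyl member would come second, in the mistaken belief that its ester oxygen would pull from one carbon further out; in fact that oxygen stands on the carbon attached to C1, just as the dioxolane oxygens do. The forecaster judged that the propyl member would come third because a plain alkyl group would offer no such pull. It reasoned that the cyclobutyl member would come last because its branched point of attachment would also leave less room at C1. The forecaster thought that the pull of the group would outweigh its branching.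

From here on we use what the calculation gives, and the level is ωB97M-V/def2-TZVP//B3LYP-D3(BJ)/def2-SVP in the gas phase, the energies are given in electronic energy and a barrier is counted from the complex of the two partners, unless something else is named. Now the four barriers can stand side by side. The blind forecast that the barriers would rise in the order the 1,3-dioxolan-2-yl member, the acetoxymethyl member, the propyl member and the cyclobutyl member holds as far as the calculation tells them apart: in rising order of the barrier in electronic energy above the complex of the two partners at ωB97M-V/def2-TZVP//B3LYP-D3(BJ)/def2-SVP in the gas phase: the 1,3-dioxolan-2-yl member, 18.2 kcal/mol; the propyl member, 20.0 kcal/mol, and the cyclobutyl member, 20.2 kcal/mol, and the acetoxymethyl member, 21.0 kcal/mol, about the same. Those four values leave a range of 2.8 kcal/mol between the lowest and the highest value of the barrier in electronic energy above the complex of the two partners at ωB97M-V/def2-TZVP//B3LYP-D3(BJ)/def2-SVP in the gas phase in the series.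

Which other quantity moves from member to member along with the barrier? Start with the reaction energy, the gap between the two ends of the path. In rising order of the reaction energy in electronic energy between the minima at the two ends of the path at ωB97M-V/def2-TZVP//B3LYP-D3(BJ)/def2-SVP in the gas phase: the 1,3-dioxolan-2-yl member, -45.5 kcal/mol; the acetoxymethyl member, -43.8 kcal/mol; the cyclobutyl member, -42.4 kcal/mol, and the propyl member, -42.0 kcal/mol, about the same. Set that sequence beside the barriers yourself and read the two together.

How far along is each path when it reaches the top? A word on terms belongs here: by bond order is meant the Wiberg bond order in the IAO basis, by charge the IAO charge, at B3LYP-D3(BJ)/def2-SVP. The transition state is early in all four members. For the two forming bonds, take the oxygen-bearing groups to begin with. The optimised structures have 2.18 Å for C7-C1 and 2.13 Å for O2-C4 at the transition state of the acetoxymethyl member, and 2.16 Å for C7-C1 and 2.15 Å for O2-C4 at the transition state of the 1,3-dioxolan-2-yl member. With carbon and hydrogen alone in the group, the geometry holds 2.15 Å for C7-C1 and 2.15 Å for O2-C4 at the transition state of the cyclobutyl member, beside 2.14 Å for C7-C1 and 2.17 Å for O2-C4 at the transition state of the propyl member.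

One more quantity is worth a look, atom by atom: the charge on the two alkyne carbons. Here the calculation places C1 with a charge of -0.15 e at the transition state of the 1,3-dioxolan-2-yl member and C4 with a charge of 0.04 e. The ester-bearing group comes with C1 with a charge of -0.13 e at the transition state of the acetoxymethyl member and C4 with a charge of 0.03 e. Moving to the ring of four carbons, we find C1 with a charge of -0.12 e at the transition state of the cyclobutyl member and C4 with a charge of 0.01 e. The open chain completes the set with C1 with a charge of -0.11 e at the transition state of the propyl member and C4 with a charge of 0.01 e.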